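What barrier does each of the two ways of joining `C#[N+][NH-]` to `C=C(C)[N+](=O)[O-]` into a five-membered ring have, and how do the two compare?

In `C[C:3]([N+](=O)[O-])=[CH2:4]` the alkene carbon C3 carries a nitro group and a methyl group, while C4 is a bare methylene end. In `[CH:8]#[N+:5][NH-:6]` the reacting ends are C8 and N6, each with one hydrogen. N6 bears the negative formal charge, and N5 stands between the two ends with the positive formal charge. Each reactant has two reacting ends, so two pairings are possible.

On the path named substituted carbon at nitrogen, C8-C4 and N6-C3 form, and the product is `C[C@]1([N+](=O)[O-])CC=NN1`; the labelled reaction is `[CH:8]#[N+:5][NH-:6].C[C:3]([N+](=O)[O-])=[CH2:4]>>C[C@@:3]1([N+](=O)[O-])[NH:6][N:5]=[CH:8][CH2:4]1`. On the path named substituted carbon at carbon, C8-C3 and N6-C4 form, and the product is `C[C@]1([N+](=O)[O-])C=NNC1`; its labelled reaction is `[CH:8]#[N+:5][NH-:6].C[C:3]([N+](=O)[O-])=[CH2:4]>>C[C@:3]1([N+](=O)[O-])[CH:8]=[N:5][NH:6][CH2:4]1`. In both, the bond between C3 and C4 drops to a single bond and C8-N5 drops to a double bond. In both, the reacting atoms form a ring of five atoms at the transition state.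

The forecaster reasoned that the nitro group would put the largest empty-orbital coefficient on C4. It reasoned that the nucleophilic end C8 should therefore bond to C4. Negative charge should then build on C3 next to the nitro group, and N6 would close onto that carbon. The forecaster thought that the small nitrogen end would suit the carbon bearing methyl and nitro better than C8 would. In the rival pairing C8 would have to attack C3, while N6 would go to a terminus with no charge support from the nitro group. The forecaster expected that substituted carbon at nitrogen would have the lower barrier, and that the margin would reflect both arguments.

Energies are given in electronic energy at ωB97M-V/def2-TZVP//B3LYP-D3(BJ)/def2-SVP in the gas phase, unless something else is named, and a barrier is counted from the separated molecules. On the choice between the two paths, the blind forecast that the substituted carbon at nitrogen path would have the lower barrier holds: the barrier in electronic energy above the separated molecules at ωB97M-V/def2-TZVP//B3LYP-D3(BJ)/def2-SVP in the gas phase on the substituted carbon at nitrogen path, 3.0 kcal/mol, is lower than that on the substituted carbon at carbon path, 4.7 kcal/mol. The blind forecast of 3.0 kcal/mol for the gap by which the substituted carbon at nitrogen path would lie below the other, both barriers taken in electronic energy above the separated molecules at ωB97M-V/def2-TZVP//B3LYP-D3(BJ)/def2-SVP in the gas phase, came out 1.3 kcal/mol too large, which counts as a hit.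

The two transition states come next, one pairing at a time. Following the reacting ends inward, the optimised structure has C8-C4 at 2.22 Å and N6-C3 at 2.53 Å at the transition state of the substituted carbon at nitrogen path. For the other pairing the calculation has C8-C3 at 2.37 Å and N6-C4 at 2.25 Å at the transition state of the substituted carbon at carbon path.

Setting the two barriers side by side, the barrier in electronic energy above the separated molecules at ωB97M-V/def2-TZVP//B3LYP-D3(BJ)/def2-SVP in the gas phase of the substituted carbon at carbon path lies 1.7 kcal/mol above that of the substituted carbon at nitrogen path. The substituted carbon at nitrogen path is favoured over the substituted carbon at carbon path, of the paths computed.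

What sets the two saddle points apart? Bond orders are Wiberg bond orders in the IAO basis, at B3LYP-D3(BJ)/def2-SVP. On the progress of the forming bonds, the mean share of their change in bond order that the two forming bonds have made at the transition state of the substituted carbon at nitrogen path, 22%, and that at the transition state of the substituted carbon at carbon path, 26%, are about the same. The balance between the two forming bonds is the next question, and here the synchronicity at the transition state of the substituted carbon at carbon path, 0.87, is larger than that at the transition state of the substituted carbon at nitrogen path, 0.69. As for the position along the path, the transition state is early in both paths.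

Two further comparisons remain, one for the products and one for the barriers. On the product side, the reaction energy in electronic energy between the separate, relaxed molecules of the two sides at ωB97M-V/def2-TZVP//B3LYP-D3(BJ)/def2-SVP in the gas phase on the substituted carbon at nitrogen path, -73.6 kcal/mol, is lower than that on the substituted carbon at carbon path, -66.6 kcal/mol. A second reading of the barriers comes from the method used for the geometries: the barrier in electronic energy above the separated molecules at B3LYP-D3(BJ)/def2-SVP in the gas phase on the substituted carbon at nitrogen path, -1.0 kcal/mol, is lower than that on the substituted carbon at carbon path, 1.5 kcal/mol.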